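Read off the drawing, the reactant `N1[C@@H]2[C@H]1[CH2:5][C@@H:2]2[OH:9]` is a four-membered carbon ring sharing one edge with an aziridine. C2 is a ring carbon that carries the hydroxyl group, O9 with H9 on it. Its ring neighbours are the methylene carbon C5 and one of the two carbons bonded to nitrogen. The product `N1[C@@H]([CH:2]=[O:9])[C@H]1[CH3:5]` keeps the aziridine and shows an aldehyde group at C2 and a methyl group at C5. Three bonds are therefore rewritten: C2-C5 breaks, O9-H9 breaks, and C5-H9 forms. The link between O9 and C2 is drawn single in the reactant and double in the product. The four reacting atoms C2, C5, H9 and O9 make up a ring of four at the saddle point.

How would one size this up from the drawing alone? The forecaster reasoned that opening the small fused ring should pull the barrier down. It thought that the emerging carbonyl group would help as well, and that cutting a carbon-carbon single bond would cost real energy. The forecaster expected the ring bond to give way easily and to be strongly stretched at the saddle point. The oxygen-hydrogen bond was expected to be only somewhat elongated there. The forecaster concluded that the carbon-carbon cleavage would be further along than the release of hydrogen from oxygen.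

The saddle point and the energies at ωB97X-D3/def2-TZVP are those of the data set of Grambow, Pattanaik and Green: enthalpies in the gas phase, each side as the set optimised it. The set checked that the motion of the imaginary mode fits the bonds that change and reports no path followed down from the saddle point. Bond orders (Wiberg, IAO basis) and IAO charges are ours, at B3LYP-D3(BJ)/def2-SVP on the set's geometries, as is any energy named at that level.

What does the four-atom ring look like at the saddle point? The calculation gives C5-H9 at 1.49 Å and O9-H9 at 1.31 Å and C2-C5 at 1.93 Å at the transition state. For scale, the reactant has C2-C5 at 1.57 Å in the reactant and O9-H9 at 0.96 Å. On the ring bond: the blind forecast of 2.10 Å for C2-C5 at the transition state came out 0.17 Å too long. On the hydroxyl bond: the forecast of 1.30 Å for O9-H9 came out 0.01 Å too short, which counts as a hit.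

How far has each bond come? In bond order terms, C2-C5 has made 53% of its change in bond order, and O9-H9 has made 70% of its change in bond order. On these two breaking bonds: the blind forecast that C2-C5 would be further along than O9-H9 at the transition state has the numbers leaning against it: the bond orders put O9-H9 ahead, though it does not lead by enough on every measure for a firm call. The new bond to carbon is the third one to ask about, and here C5-H9 has made 24% of its change in bond order at the transition state. Set against the ring bond, at the transition state, C5-H9 is less advanced than C2-C5. As for the position of the saddle point between the two sides, the transition state is central.

Where does the charge sit in this arrangement? The calculation puts a charge of -0.42 e on C5 at the transition state and a charge of 0.39 e on H9.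

Now the height. The calculation gives a barrier above the reactant that comes to 74.8 kcal/mol. On that number: the blind forecast of 36.0 kcal/mol for the barrier came out 38.8 kcal/mol too low. Comparing the two sides, the calculation finds a reaction energy that comes to -15.6 kcal/mol. The way back from the aldehyde faces a reverse barrier of 90.4 kcal/mol above the product.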